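`[H]/N=[C:8](/C)[C:2](=C)/[C:9](O)=[N:4]/N`

C8-N4 has to be made and C2-C8 has to be broken, and the reaction as drawn is `[H]/N=[C:8](/C)[C:2](=C)/[C:9](O)=[N:4]/N>>[H]/N=[C:8](/C)[N:4](N)[C:9](O)=[C:2]=C`. A class means here the same pattern of bonds that form, break or change their order, between the same elements; its members are steps of two public data sets, computed anew.

What is the starting molecule? It is an open chain with C2 at its centre. C2 bears a methylene end through a double bond and has two single bonds, one to C8 and one to C9. C8 is an imine carbon: it bears a methyl group and a double bond to a nitrogen that holds one hydrogen. C9 bears a hydroxyl group and a double bond to N4, and N4 bears an amino group through a nitrogen-nitrogen single bond.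

Which atom changes its partner? C8 is joined to C2 on the left of the arrow and to N4 on the right, so the imine carbon passes from one end of the chain C2, C9, N4 to the other. It takes its methyl group and its imine nitrogen with it. The hydroxyl group stays on C9 and the amino group stays on N4. No hydrogen changes its atom.

What happens to the bonds in between? C9-N4 drops to a single bond, and C9-C2 rises to a double bond. C8, C2, C9 and N4 are the reacting atoms, and at the saddle point they form a ring of four atoms.

What is new in the product? An allene unit runs from C9 through C2 to the methylene end, and N4 now has three single bonds, to C8, to C9 and to the amino group.

Both barriers are electronic energies in the gas phase, counted from the minimum at the reactant end of the path, on geometries from B3LYP-D3(BJ)/def2-SVP. Between M06-2X/def2-TZVP and ωB97M-V/def2-TZVP this step's barrier moves by +0.6 kcal/mol: from 67.1 kcal/mol to 67.7 kcal/mol. Eight of ten of the 282 steps of its class computed alike show a move between -0.8 kcal/mol and +1.0 kcal/mol, with a median of -0.1 kcal/mol: this step lies inside that span. Between M06-2X/def2-TZVP and ωB97M-V/def2-TZVP the class's median move is small, -0.1 kcal/mol: on a next step of this class computed alike it is the allowance that counts: 1.1 kcal/mol around the barrier at M06-2X/def2-TZVP with the median added, as in eight of ten or more of these steps. This step's own sum, 67.0 kcal/mol, misses its barrier at ωB97M-V/def2-TZVP by 0.7 kcal/mol: within the allowance; taken as it is, the barrier at M06-2X/def2-TZVP misses that at ωB97M-V/def2-TZVP by 0.6 kcal/mol; this step is itself among the 282 steps counted.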